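Notes to self on this one, drawn as `C/[CH:5]=[N:7]\N.C=[C:1](C)[NH2:3]>>C=[C:1](C)[N:7](N)[C@@H:5](C)[NH2:3]`. Reading the groups off the left side: C5 carries a methyl group and a hydrogen and is double-bonded to N7, and N7 carries an amino group, so this partner is the hydrazone of acetaldehyde. C1 carries a methyl group and the amino nitrogen N3 and is double-bonded to a methylene end, so this partner is an enamine whose nitrogen bears two hydrogens. All species are neutral as drawn, and none holds a ring. What is called its class here: steps of two public data sets, computed anew, whose bonds form, break and change in order between the same elements and in the same pattern as this one's.

Four atoms do all the work here: C1, N3, C5 and N7. Two bonds form and one breaks in this single step, and one double bond drops to a single bond. N3-C5 forms, joining the amino nitrogen of the enamine to the carbon of the hydrazone that bears the methyl group. C1-N7 forms, joining the central carbon of the enamine to the nitrogen of the hydrazone that bears the amino group. C1-N3 breaks. C5-N7 drops to a single bond. At the saddle point the reacting atoms form a ring of four atoms, running C1, N3, C5, N7. No hydrogen changes its atom as drawn: N3 keeps its two hydrogens, and C5 keeps its own. The methylene end and the methyl group stay on C1. New in the product: C5 is a saturated stereocentre holding two nitrogens, N3 and N7, beside its methyl group and hydrogen, and N7 now bears C1, C5 and its amino group.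

Counted from the separated molecules: electronic energies, gas phase, geometries from B3LYP-D3(BJ)/def2-SVP throughout. The barrier of this step: 68.2 kcal/mol at M06-2X/def2-TZVP; 67.0 kcal/mol at ωB97M-V/def2-TZVP; the move, -1.2 kcal/mol. Of its class 106 steps are computed alike: for them that move has a median of -0.8 kcal/mol, and eight of ten lie between -1.7 kcal/mol and 0.0 kcal/mol: this step lies inside that span. Add the class's median to a barrier at M06-2X/def2-TZVP: in eight of ten or more of these steps the sum lay within 0.9 kcal/mol of the barrier at ωB97M-V/def2-TZVP; on a next step of the class allow for as much. This step's own sum, 67.4 kcal/mol, misses its barrier at ωB97M-V/def2-TZVP by 0.4 kcal/mol: within the allowance; with nothing added the two barriers lie 1.2 kcal/mol apart; this step is itself among the 106 steps counted.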